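Let us start with what you can read off the drawing: `O[C:3]#[C:1]C[CH3:5]>>[H]/[O+]=[C-:3]/[CH:1]1C[CH2:5]1`. On the left you have a triple bond between C3 and C1. C3 carries a hydroxy group. C1 carries an ethyl group, whose methylene is unlabelled and whose methyl carbon is C5, with H5 among its hydrogens.

Now go to the right-hand side. C1 holds the former H5 and is bonded to C5. The product as drawn contains a three-membered carbon ring. C3 hangs on that ring at C1, with a formal negative charge, and the oxygen on C3 carries a formal positive charge. That oxygen keeps its hydrogen on both sides of the arrow, and the unlabelled methylene stays bonded to C1.

So what has to change? Two bonds form, C1-H5 and C5-C1, and one breaks, C5-H5. C3-C1 drops to a single bond, and the bond between C3 and the oxygen rises to a double bond. Notice that C1 is the atom that receives both H5 and C5. In the transition state, three of the four named atoms, C1, C5 and H5, form a ring, and C3-C1 lies outside it.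

That leaves you with three questions. Where along the path does the transition state lie? How high is it? And do the bonds change together or one after the other?

You need two conventions to follow the answers. What follows is electronic energy at B3LYP-D3(BJ)/def2-SVP in the gas phase wherever nothing else is named, with each barrier counted from the minimum at the reactant end of the path. Also, by bond order is meant the Wiberg bond order in the IAO basis, by charge the IAO charge.

Now walk along the path, and keep your eye on H5 and on the two carbons C1 and C5. Here is what the calculation has for them close to the top: at 51% of the stretch of the path in which the bonds change the electronic energy at B3LYP-D3(BJ)/def2-SVP in the gas phase is 74.1 kcal/mol above the minimum at the reactant end of the path, with C1-H5 at 1.32 Å (bond order 0.37), C5-C1 at 1.82 Å (0.37), C5-H5 at 1.30 Å (0.53).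

So where is the top itself? The transition state comes at 58% of the stretch of the path in which the bonds change, and judged by how far the bond changes have come, the transition state is central. How high is it? The calculation gives the climb to this saddle point as a 75.7 kcal/mol barrier in electronic energy above the minimum at the reactant end of the path at B3LYP-D3(BJ)/def2-SVP in the gas phase, next to a 74.2 kcal/mol barrier in electronic energy above the minimum at the reactant end of the path at ωB97M-V/def2-TZVP//B3LYP-D3(BJ)/def2-SVP in the gas phase.

What about the sequence of the bonds? Along the path the bonds change in one stage. For the bonds that form and break, C1-H5 is half changed at 56% of the stretch of the path in which the bonds change, C5-C1 is half changed at 58% of that stretch, and C5-H5 is half changed at 53% of that stretch.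

Walk on past the saddle point and stay with the same three bonds, and you find that at 98% of the stretch of the path in which the bonds change the electronic energy at B3LYP-D3(BJ)/def2-SVP in the gas phase is 50.4 kcal/mol above the minimum at the reactant end of the path, with C1-H5 at 1.10 Å (bond order 0.88), C5-C1 at 1.70 Å (0.82), C5-H5 at 1.98 Å (0.02).

The point at 98% of that stretch is not the path's end: its energy stands 27.3 kcal/mol above the minimum at the product end of the path. The step carries a 23.1 kcal/mol reaction energy in electronic energy between the minima at the two ends of the path at B3LYP-D3(BJ)/def2-SVP in the gas phase.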